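`O=[N+]([O-])/[CH:2]=[CH:8]/[CH:9]=[CH2:3].C1CC1[CH:7]=[O:5]`

What happens to the barrier of this ring closure when the group on C2 of the diene is swapped, and which other quantity changes along with it?

Let us take it slowly, and begin at that one position. C2 is an end carbon of the diene, and eight members are tried there: nitro, fluoro, bromo, hydrogen, chloro, cyano, trifluoromethyl and methyl. With the nitro group the diene is `C=C/C=C/[N+](=O)[O-]`, and the hydrogen member starts from `C=CC=C`. The partner is the same aldehyde in every member, `[O:5]=[CH:7]C1CC1`, with a three-membered carbon ring attached to C7.

Next, what all members share. Here is the whole step for the nitro member: `O=[N+]([O-])/[CH:2]=[CH:8]/[CH:9]=[CH2:3].C1CC1[CH:7]=[O:5]>>O=[N+]([O-])[C@H:2]1[CH:8]=[CH:9][CH2:3][C@@H:7](C2CC2)[O:5]1`. Two new bonds close the ring: C3-C7 forms and C2-O5 forms. C9-C8 rises to a double bond. C3-C9 drops to a single bond, C8-C2 drops to a single bond and C7-O5 drops to a single bond. In all eight members the reacting atoms form a ring of six atoms: C2, C8, C9, C3, C7 and O5.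

Now look at where the variation sits. The group stands directly on C2, a reacting atom, the one that takes up the bond to O5. In the nitro product, `O=[N+]([O-])[C@H:2]1[CH:8]=[CH:9][CH2:3][C@@H:7](C2CC2)[O:5]1`, C2 carries both the group and the ring oxygen. C3, at the other end of the diene, carries two hydrogens in every member, and the aldehyde is drawn alike throughout.

The members also sort themselves by the atom attached to C2. In the fluoro, bromo and chloro members it is a lone atom that carries nothing else. The cyano, trifluoromethyl and methyl members are linked through carbon. The nitro member is linked through nitrogen, drawn with a positive formal charge on that nitrogen and a negative one on one oxygen. The hydrogen member has a plain methylene end at C2.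

That gives us two questions to keep apart. How high is each barrier? And which quantity, taken one at a time, changes from member to member along with it?

Now the energies, and one convention for all of them: unless something else is named, an energy here is an electronic energy at ωB97M-V/def2-TZVP on geometries from B3LYP-D3(BJ)/def2-SVP in the gas phase, and a barrier is counted from the separated molecules. The calculation finds that the highest barriers in electronic energy above the separated molecules at ωB97M-V/def2-TZVP//B3LYP-D3(BJ)/def2-SVP in the gas phase in the series are about the same: 31.1 kcal/mol for the cyano member, 30.7 kcal/mol for the nitro member and 30.1 kcal/mol for the trifluoromethyl member. It also finds that the lowest barriers in electronic energy above the separated molecules at ωB97M-V/def2-TZVP//B3LYP-D3(BJ)/def2-SVP in the gas phase in the series are about the same: 25.2 kcal/mol for the fluoro member and 25.7 kcal/mol for the methyl member. Two further members stand side by side: the barrier in electronic energy above the separated molecules at ωB97M-V/def2-TZVP//B3LYP-D3(BJ)/def2-SVP in the gas phase for the bromo member, 28.2 kcal/mol, and that for the hydrogen member, 29.0 kcal/mol, are about the same. The remaining member has a 27.7 kcal/mol barrier in electronic energy above the separated molecules at ωB97M-V/def2-TZVP//B3LYP-D3(BJ)/def2-SVP in the gas phase for the chloro member. Across the eight there is a range of 5.9 kcal/mol between the lowest and the highest value of the barrier in electronic energy above the separated molecules at ωB97M-V/def2-TZVP//B3LYP-D3(BJ)/def2-SVP in the gas phase in the series.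

With the barriers in hand, take the geometry of the transition state, one new bond at a time. How long is C2-O5 in each member? In the optimised structures, in rising order of the length of C2-O5 at the transition state: the nitro member, 1.97 Å, and the trifluoromethyl member, 1.98 Å, and the fluoro member, 2.00 Å, and the hydrogen member, 2.00 Å, about the same; the bromo member, 2.04 Å, and the chloro member, 2.04 Å, and the cyano member, 2.04 Å, and the methyl member, 2.04 Å, about the same.

And the other new bond? The computed structures have a C3-C7 distance of 2.01 Å at the transition state of the nitro member, a C3-C7 distance of 2.06 Å at the transition state of the fluoro member and a C3-C7 distance of 1.98 Å at the transition state of the bromo member. Beside these stand a C3-C7 distance of 2.05 Å at the transition state of the hydrogen member, a C3-C7 distance of 1.99 Å at the transition state of the chloro member and a C3-C7 distance of 1.96 Å at the transition state of the cyano member. Two remain: a C3-C7 distance of 2.04 Å at the transition state of the trifluoromethyl member and a C3-C7 distance of 2.01 Å at the transition state of the methyl member. Does the C3-C7 distance go along with the barrier here? Among the eight members, in seven of the eleven pairs that differ in both, the lower barrier in electronic energy above the separated molecules at ωB97M-V/def2-TZVP//B3LYP-D3(BJ)/def2-SVP in the gas phase goes with the longer C3-C7 distance at the transition state, in the other four with the shorter: the two do not go one way together; in eleven further pairs the barrier differs though that distance does not.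

One convention serves the rest of the way: bond orders are Wiberg bond orders in the IAO basis and charges are IAO charges, at B3LYP-D3(BJ)/def2-SVP. In two members the new bonds can be set beside each other. At the transition state of the chloro member, C2-O5 is less advanced than C3-C7, and at the transition state of the bromo member, C3-C7 is further along than C2-O5. Where on the path do the saddle points lie? Take two members as examples: the transition state of the fluoro member is early, and the transition state of the methyl member is central.

Let us go back to the atom that bears the group. What charge does C2 carry at the transition state? The calculation places 0.04 e on C2 at the transition state of the nitro member, 0.30 e on C2 at the transition state of the fluoro member and -0.07 e on C2 at the transition state of the bromo member. It also places -0.12 e on C2 at the transition state of the hydrogen member, -0.02 e on C2 at the transition state of the chloro member and -0.05 e on C2 at the transition state of the cyano member. That leaves -0.05 e on C2 at the transition state of the trifluoromethyl member and 0.04 e on C2 at the transition state of the methyl member. Does the charge on C2 go along with the barrier here? Among the eight members, in fourteen of the nineteen pairs that differ in both, the lower barrier in electronic energy above the separated molecules at ωB97M-V/def2-TZVP//B3LYP-D3(BJ)/def2-SVP in the gas phase goes with the more positive charge on C2 at the transition state, in the other five with the more negative: the two do not go one way together; in three further pairs the barrier differs though that charge does not.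

Now the reaction energies, which compare the two sides of the step as relaxed molecules. With the nitro group on C2, the computed result is a reaction energy for the nitro member of -25.9 kcal/mol in electronic energy between the separate, relaxed molecules of the two sides at ωB97M-V/def2-TZVP//B3LYP-D3(BJ)/def2-SVP in the gas phase. Fluorine in its place gives a reaction energy for the fluoro member of -32.1 kcal/mol in electronic energy between the separate, relaxed molecules of the two sides at ωB97M-V/def2-TZVP//B3LYP-D3(BJ)/def2-SVP in the gas phase. Bromine gives a reaction energy for the bromo member of -28.2 kcal/mol in electronic energy between the separate, relaxed molecules of the two sides at ωB97M-V/def2-TZVP//B3LYP-D3(BJ)/def2-SVP in the gas phase. Plain hydrogen on C2 brings a reaction energy for the hydrogen member of -24.1 kcal/mol in electronic energy between the separate, relaxed molecules of the two sides at ωB97M-V/def2-TZVP//B3LYP-D3(BJ)/def2-SVP in the gas phase. Chlorine brings a reaction energy for the chloro member of -27.5 kcal/mol in electronic energy between the separate, relaxed molecules of the two sides at ωB97M-V/def2-TZVP//B3LYP-D3(BJ)/def2-SVP in the gas phase. Among the groups linked through carbon, the calculation has a reaction energy for the cyano member of -19.6 kcal/mol in electronic energy between the separate, relaxed molecules of the two sides at ωB97M-V/def2-TZVP//B3LYP-D3(BJ)/def2-SVP in the gas phase. The next of them comes with a reaction energy for the trifluoromethyl member of -24.8 kcal/mol in electronic energy between the separate, relaxed molecules of the two sides at ωB97M-V/def2-TZVP//B3LYP-D3(BJ)/def2-SVP in the gas phase. The last of the three comes with a reaction energy for the methyl member of -25.5 kcal/mol in electronic energy between the separate, relaxed molecules of the two sides at ωB97M-V/def2-TZVP//B3LYP-D3(BJ)/def2-SVP in the gas phase. Does the reaction energy go along with the barrier here? Among the eight members, in sixteen of the nineteen pairs that differ in both, the lower barrier in electronic energy above the separated molecules at ωB97M-V/def2-TZVP//B3LYP-D3(BJ)/def2-SVP in the gas phase goes with the lower reaction energy between the separate, relaxed molecules of the two sides, in the other three with the higher; in three further pairs the barrier differs though the reaction energy does not.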